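Notes to self, starting from the reacting atoms and what hangs on them, straight from the drawing: `O=C(C(F)(F)F)[C:2]#[N+:4][S-:5].C/[N:8]=[CH:7]/CC(F)(F)F>>C[N:8]1[S:5][N:4]=[C:2](C(=O)C(F)(F)F)[C@@H:7]1CC(F)(F)F`.

The step drawn here, read from left to right, is a 1,3-dipolar cycloaddition of a nitrile sulfide to an imine. This way round is one of two ways in which these two partners could add; calculation alone does not settle which way such partners take in an experiment.

Left side, two molecules. In the nitrile sulfide, N4 stands between C2 and S5, with a formal plus charge on N4 and a formal minus charge on S5. C2 carries a trifluoroacetyl group: a carbonyl carbon sits directly on C2, and a trifluoromethyl group sits on that carbonyl carbon. The imine has its double bond between C7 and N8. N8 carries a methyl group. C7 carries one hydrogen and a methylene group, and that methylene group ends in a trifluoromethyl group.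

Right side, one molecule, with a five-membered ring of one sulfur, two nitrogens and two carbons. Two new bonds close that ring: C2-C7 forms between the nitrile carbon and the imine carbon, and S5-N8 forms between the sulfur and the imine nitrogen. C2-N4 is a triple bond on the left and a double bond on the right. C7-N8 drops to a single bond. No pair of atoms bonded on the left comes apart; what is gone is one bond from each of those two multiple bonds. Both formal charges are gone as well, and the product is drawn with none. C7 is a stereocentre in the product, drawn as one configuration.

Both reaction energies are differences between the separate, relaxed molecules of the two sides, product side less reactant side; the class is one in which two molecules become one; the level is B3LYP-D3(BJ)/def2-SVP in the gas phase, for geometries and harmonic frequencies too. A correction of +3.5 kcal/mol leads from this step's reaction energy of -34.5 kcal/mol in electronic energy to -31.0 kcal/mol with zero-point energy. Every vibration keeps some energy even at absolute zero, its zero-point energy; where two molecules join, part of their translation and rotation turns into new vibrations, which add to the product side's zero-point energy. Across all classes, over 22,029 computed steps in which two molecules become one (none larger than 28 non-hydrogen atoms), the middle one of the corrections is +4.5 kcal/mol; four in five stay between +3.4 kcal/mol and +5.6 kcal/mol; so a step of no known class is estimated by its electronic reaction energy plus 4.5 kcal/mol, with 1.1 kcal/mol as the margin. That count is mostly of cycloadditions, though, and a whole class of any kind can lie outside its margin. Counting this class alone, 69 steps give a median correction of +3.9 kcal/mol, four in five between +3.4 kcal/mol and +4.7 kcal/mol; the step told here stands inside that range. Knowing the class sharpens the estimate: add 3.9 kcal/mol to the electronic reaction energy of a further step to reach the one with zero-point energy, margin 0.8 kcal/mol (how far that range reaches from its median); the two margins come from how far the corrections scatter; the error of the level itself is in neither. Here the rule by the count of molecules yields -30.0 kcal/mol and the calculation -31.0 kcal/mol: a gap of 1.0 kcal/mol, inside that rule's margin of 1.1 kcal/mol. The class's rule, worked likewise: -34.5 kcal/mol plus 3.9 kcal/mol gives -30.6 kcal/mol, 0.4 kcal/mol from the computed -31.0 kcal/mol, inside the class's margin of 0.8 kcal/mol; here the class's rule comes nearer. With the geometries unchanged, a better level, ωB97M-V/def2-TZVP, gives this step an electronic reaction energy of -45.2 kcal/mol.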